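`CC(C)(C)/[CH:5]=[N+:3](/C)[O-:9].O=C[CH:4]=[CH2:8]`

Two bonds have to be made, and nothing less will do: C5-C4 forms and O9-C8 forms. Two more have to change as drawn: C5-N3 drops to a single bond, and C4-C8 drops to a single bond. Take none of this on trust and read the drawing itself: `CC(C)(C)/[CH:5]=[N+:3](/C)[O-:9].O=C[CH:4]=[CH2:8]>>CC(C)(C)[C@@H:5]1[N:3](C)[O:9][CH2:8][C@H:4]1C=O`. The step drawn here, read from left to right, is a 1,3-dipolar cycloaddition of a nitrone to an alkene.

Check the left side atom by atom. C5 carries a tert-butyl group and one hydrogen and is double-bonded to N3. N3 carries the positive formal charge, a methyl group and O9, and O9 carries the negative formal charge. In the other molecule, C4 carries the formyl group and one hydrogen and is double-bonded to C8, a methylene end. Now check the right side. C5 is joined to C4 and to N3, O9 is joined to C8 and to N3, and C8 is joined to C4. Follow those links round: N3, O9, C8, C4, C5, and back to N3. The drawn product holds a five-membered ring. The right side carries no formal charge.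

Any number needs its terms stated. Here, unless the sentence names something else, read every energy as electronic energy at B3LYP-D3(BJ)/def2-SVP in the gas phase and every barrier as measured from the complex of the two partners. Also, by bond order is meant the Wiberg bond order in the IAO basis, by charge the IAO charge.

Where do the pairs C5, C4 and O9, C8 stand near the start of the stretch in which the bonds change? In the calculation, once 4% of the stretch of the path in which the bonds change lies behind, the electronic energy at B3LYP-D3(BJ)/def2-SVP in the gas phase has come to 4.0 kcal/mol above the complex of the two partners; C5-C4 measures 2.90 Å (bond order 0.04), O9-C8 measures 2.46 Å (0.11).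

Where does the transition state lie on the stretch that carries C5-C4 and O9-C8? On the computed path, the transition state comes at 52% of the stretch of the path in which the bonds change. Judged by how far the bond changes have come, the transition state is early. The optimised transition state has the reacting atoms C5, N3, O9, C8 and C4 in a ring of five atoms; it is endo, with formyl as the reference group, and s-cis.

How high is the barrier to the C5-C4 and O9-C8 bonds? The calculation gives an 11.4 kcal/mol barrier at B3LYP-D3(BJ)/def2-SVP in the gas phase, in electronic energy, above the complex of the two partners. Beside it stands a 13.4 kcal/mol barrier at ωB97M-V/def2-TZVP//B3LYP-D3(BJ)/def2-SVP in the gas phase, in electronic energy, above the complex of the two partners.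

What do C5-C4 and O9-C8 measure further on? The calculation has it that once 97% of the stretch of the path in which the bonds change lies behind, the electronic energy at B3LYP-D3(BJ)/def2-SVP in the gas phase has come to 11.7 kcal/mol below the complex of the two partners; C5-C4 measures 1.75 Å (bond order 0.83), O9-C8 measures 1.46 Å (0.92).

From the point at 97% of that stretch the energy has 7.8 kcal/mol yet to fall to the minimum at the product end of the path. The step carries a reaction energy of -19.5 kcal/mol at B3LYP-D3(BJ)/def2-SVP in the gas phase, in electronic energy, between the minima at the two ends of the path.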